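Let us begin with what the forecaster had in front of it: the structures, the bonds that change, the level, the medium and the question. It had no number from the calculation, and neither do we yet. Here is the step as drawn: `C[N-:1][N+:4]#[C:5]C(F)(F)F.C/[CH:2]=[CH:7]\CC#N>>C[N:1]1[N:4]=[C:5](C(F)(F)F)[C@@H:7](CC#N)[C@H:2]1C`. As drawn, from left to right, this step is a 1,3-dipolar cycloaddition of a nitrile imine to an alkene. Partner A is `C[N-:1][N+:4]#[C:5]C(F)(F)F`, which bears N1, N4 and C5, and partner B is `C/[CH:2]=[CH:7]\CC#N`, which bears C2 and C7.

Let us read the drawing first. N1 carries a methyl group and C5 carries the trifluoromethyl group. On the alkene, C2 carries a methyl group and C7 a cyanomethyl group. The new bonds are C5-C7 and N1-C2. The product is a ring of five atoms.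

Now we follow the forecaster. The forecaster reasoned that the trifluoromethyl group would pull electron density out of partner A. C5 should then be the electrophilic end, and the filled orbital of partner B should donate into the empty orbital of partner A at that carbon. Partner B should be only mildly polarized. From this the forecaster inferred that C5-C7 would run ahead of N1-C2 and guessed a length for each. The forecaster judged that a reactive dipole in a strongly exergonic step would reach its transition state early. Both forming bonds should still be long at that point. The electronic barrier should be low, but bringing two molecules together should add a free energy penalty. The forecaster reasoned from these two terms to a figure for the free energy barrier.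

Now we turn to the calculation, and to the carbon-carbon bond, which ends up with C5-C7 at 1.52 Å at the product end of the path. The optimised structure shows C5-C7 at 2.37 Å at the transition state; the forecast of 2.22 Å for C5-C7 turned out 0.15 Å too short, which counts as a hit. The nitrogen-carbon bond ends up with N1-C2 at 1.48 Å at the product end of the path. That same structure has N1-C2 at 2.44 Å at the transition state; the forecast of 2.45 Å for N1-C2 turned out 0.01 Å too long, which counts as a hit.

What kind of motion crosses this saddle point? We find a single imaginary frequency of 275i cm-1. C5-C7 makes up 62% of the stretching of the two forming bonds in the imaginary mode, and N1-C2 makes up 38% of the stretching of the two forming bonds in the imaginary mode. Along the path the bonds change in one stage.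

How far have the bonds come? Here the bond orders are of Wiberg's kind, in the IAO basis and the charges are IAO charges, at B3LYP-D3(BJ)/def2-SVP. The bond order of C5-C7 at the transition state, 0.23, and that of N1-C2, 0.19, are about the same. The other bonds of the ring stand at a C5-N4 bond order of 1.99 at the transition state, a C7-C2 bond order of 1.67 and an N1-N4 bond order of 1.54. C5-C7 has made 23% of its change in bond order, and N1-C2 has made 20% of its change in bond order. On average the two forming bonds stand at 22% of their change in bond order, with a synchronicity of 0.91 at the transition state. The blind forecast that the transition state would be early holds: the transition state is early.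

That leaves the energies, and what follows is free energy (harmonic, 1 M) at ωB97M-V/def2-TZVP on geometries from B3LYP-D3(BJ)/def2-SVP in the gas phase, with each barrier counted from the separated molecules, wherever nothing else is named. We take the cost of reshaping each partner first. The electronic distortion energy of partner B at B3LYP-D3(BJ)/def2-SVP in the gas phase, 3.9 kcal/mol, is smaller than that of partner A, 10.7 kcal/mol. Once reshaped, the two partners meet with an electronic interaction energy of -13.6 kcal/mol between the two distorted partners at the transition state at B3LYP-D3(BJ)/def2-SVP in the gas phase. Across the whole step we have a reaction energy of -55.0 kcal/mol at ωB97M-V/def2-TZVP//B3LYP-D3(BJ)/def2-SVP in the gas phase, in free energy (harmonic, 1 M), between the separate, relaxed molecules of the two sides. And how high is the climb? The calculation gives a barrier of 21.0 kcal/mol at ωB97M-V/def2-TZVP//B3LYP-D3(BJ)/def2-SVP in the gas phase, in free energy (harmonic, 1 M), above the separated molecules. The blind forecast of 21.0 kcal/mol for the barrier in free energy (harmonic, 1 M) above the separated molecules at ωB97M-V/def2-TZVP//B3LYP-D3(BJ)/def2-SVP in the gas phase turned out exactly right, which counts as a hit.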